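The forecaster looked at `COCc1ccc[c:5]([N+:6]#[C-:2])c1>>COCc1ccc[c:5]([C:2]#[N:6])c1` and pictured the ring carbon C5 sliding across the triple bond of the isocyano group in one smooth shift.

The step drawn here, read from left to right, is a rearrangement of an isocyanide to a nitrile.

What does the drawing itself give? The ring has six atoms, and C5 is one of them. On the left, C5 is bound to N6, which bears the formal positive charge, and N6 is triple-bonded to C2, which bears the formal negative charge. On the right, C5 is bound to C2, and N6 is the terminal atom of the triple bond. One bond forms, C5-C2, and one breaks, C5-N6. The methoxymethyl group stands meta to C5 on both sides. Three things stay open from the structures alone: the height of the barrier, the lengths of the two changing bonds at the transition state, and the look of that transition state.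

How high should the climb be? The forecaster reasoned that an aryl group migrates well. Its pi system should stabilise a three-centre transition state, so the barrier should lie somewhat below that of an alkyl isocyanide. The forecaster judged the methoxymethyl group to be weak and largely inductive, and it inferred that this group would do next to nothing to the barrier. The forecaster therefore expected a value close to that of the plain aryl isocyanide.

What should the transition state look like? The forecaster pictured a triangle of C5, C2 and N6, with C5 at roughly equal distance from the other two. The new C5-C2 bond should still be long at that point. The forecaster expected C5-N6 to be stretched well beyond its length in the reactant. A nearly symmetric bridge of this kind should make the transition state central.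

Now the energies. What follows is electronic energy at ωB97M-V/def2-TZVP on geometries from B3LYP-D3(BJ)/def2-SVP in the gas phase wherever nothing else is named, with each barrier counted from the minimum at the reactant end of the path. The path has a single stage. The step as drawn has a reaction energy in electronic energy between the minima at the two ends of the path at ωB97M-V/def2-TZVP//B3LYP-D3(BJ)/def2-SVP in the gas phase that comes to -19.7 kcal/mol. The climb on the way comes out as a 37.2 kcal/mol barrier in electronic energy above the minimum at the reactant end of the path at ωB97M-V/def2-TZVP//B3LYP-D3(BJ)/def2-SVP in the gas phase. The blind forecast of 35.0 kcal/mol for the barrier in electronic energy above the minimum at the reactant end of the path at ωB97M-V/def2-TZVP//B3LYP-D3(BJ)/def2-SVP in the gas phase came out 2.2 kcal/mol too low.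

The bond that forms is the next question. The nitrile has C5-C2 at 1.44 Å at the product end of the path. The optimised structure of the saddle point shows C5-C2 at 1.64 Å at the transition state. The forecast of 1.85 Å for C5-C2 came out 0.21 Å too long.

The bond that breaks comes next. The isocyanide has C5-N6 at 1.38 Å at the reactant end of the path. In the computed saddle point stands C5-N6 at 1.79 Å at the transition state. The forecast of 1.80 Å for C5-N6 came out 0.01 Å too long, which counts as a hit.

How do the charges on the three reacting atoms compare along the way? Charges are IAO charges and bond orders are Wiberg bond orders in the IAO basis, at B3LYP-D3(BJ)/def2-SVP. The isocyanide carries 0.09 e on C5 at the reactant end of the path, -0.10 e on N6 and -0.08 e on C2. Against these stand 0.10 e on C5 at the transition state, -0.17 e on N6 and -0.07 e on C2.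

How far have the two bonds come? The optimised structure has C5-C2 with a bond order of 0.69 and C5-N6 with a bond order of 0.44. C5-C2 has covered 62% of the way to its product bond order. C5-N6 has covered 59% of the way to its product bond order. On average the two forming and breaking bonds stand at 61% of their change in bond order. The blind forecast that the transition state would be central does not hold: the transition state is late.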